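The forecaster could see two reactants, `O=CO` and `[H]/N=C(/C)O`, the single product `[H]/N=C(/C)OC(O)O`, and the list of bonds that change. It could see no geometry of the saddle point and no energy. With labels the step is `O[CH:6]=[O:5].[H]/N=[C:4](/C)[OH:7]>>[H]/N=[C:4](/C)[O:5][CH:6](O)[OH:7]`. In the reactants O5 is the doubly bonded oxygen on C6, and O7 is the hydroxyl oxygen on C4, the carbon that also carries the imine nitrogen and the methyl group. In the product O5 bridges C4 and C6, and O7 sits on C6 with its hydrogen still attached. Between the two pictures O7-C6 forms, C4-O5 forms and C4-O7 breaks, while C6-O5 drops to a single bond. The four reacting atoms C4, O7, C6 and O5 make up a ring of four atoms at the transition state, and no hydrogen changes its place.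

The forecaster reasoned that a four-centre exchange of two carbon-oxygen bonds should be costly. It reasoned that the cost would be softened because the ring is polarised and the fragments could carry charge. The forecaster argued that loosening the bond from C4 to its hydroxyl oxygen would leave an iminium-like centre supported by the nitrogen lone pair, and that the carbonyl oxygen of the acid should attack this centre readily. The forecaster therefore expected the new bond at C4 to be rather short at the saddle point, and it expected the new bond from the hydroxyl oxygen to the acid carbon to be still long. The forecaster also thought that the product would lie above the reactants, so that the transition state should be late.

The geometry comes next. The calculation gives a saddle point with O7-C6 at 1.68 Å and C4-O5 at 2.05 Å and C4-O7 at 1.91 Å at the transition state. Between the two forming bonds, C4-O5 at the transition state, 2.05 Å, is longer than O7-C6, 1.68 Å. For the electronic side, by bond order is meant the Wiberg bond order in the IAO basis, by charge the IAO charge, at B3LYP-D3(BJ)/def2-SVP on the data set's geometries. The calculation gives O7-C6 with a bond order of 0.57 at the transition state and C4-O5 with a bond order of 0.25. The breaking bond appears as C4-O7 with a bond order of 0.39, and the former double bond as C6-O5 with a bond order of 1.38. On how far each forming bond has come: O7-C6 has made 57% of its change in bond order, and C4-O5 has made 25% of its change in bond order. For the breaking bond, C4-O7 has made 64% of its change in bond order. Over the set, on average the three forming and breaking bonds stand at 49% of their change in bond order. The calculation also gives a synchronicity of 0.76 at the transition state. The two ring carbons carry a charge of 0.45 e on C6 at the transition state and a charge of 0.40 e on C4, and the two ring oxygens carry a charge of -0.55 e on O5 and a charge of -0.55 e on O7.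

The question of height remains. In what comes now, energies are given in electronic energy at B3LYP-D3/TZVP in the gas phase, unless something else is named, and a barrier is counted from the separate reactants, each as the data set optimised it on its own. The energies are the RGD1 data set's own, at B3LYP-D3/TZVP; the set assigned the saddle point to this reaction with a trained classifier and reports no path followed from it at a DFT level; bond orders and charges are ours, at B3LYP-D3(BJ)/def2-SVP on the data set's geometries. For the forward direction the calculation gives a barrier of 54.5 kcal/mol in electronic energy at B3LYP-D3/TZVP in the gas phase (above the separate reactants, each as the data set optimised it on its own). Between the two sides it gives a reaction energy of 5.3 kcal/mol in electronic energy at B3LYP-D3/TZVP in the gas phase (between the molecules of the two sides, each as the data set optimised it on its own). For the back reaction it gives a 49.2 kcal/mol reverse barrier in electronic energy at B3LYP-D3/TZVP in the gas phase (above the product as the data set optimised it on its own).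

The verdicts can now be set out item by item. On the height: the blind forecast of 42.0 kcal/mol for the barrier in electronic energy at B3LYP-D3/TZVP in the gas phase (above the separate reactants, each as the data set optimised it on its own) came out 12.5 kcal/mol too low. On the bond from the hydroxyl oxygen to the acid carbon: the blind forecast of 2.05 Å for O7-C6 at the transition state came out 0.37 Å too long. On the bond from the carbonyl oxygen to the imidic carbon: the forecast of 1.72 Å for C4-O5 came out 0.33 Å too short. On the position of the saddle point: the blind forecast that the transition state would be late does not hold: the saddle point is central.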